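`COC(=O)[c:4]1o[cH:8][cH:9][cH:3]1.c1coc(C[CH:6]=[O:5])n1`

Let us begin with the ring of six reacting atoms at the saddle point, C4, C3, C9, C8, O5 and C6, and put the reaction that supplies them on the board: `COC(=O)[c:4]1o[cH:8][cH:9][cH:3]1.c1coc(C[CH:6]=[O:5])n1>>COC(=O)[C@@:4]12O[C@@H:8]([CH:9]=[CH:3]1)[O:5][C@@H:6]2Cc1ncco1`.

As drawn, from left to right, this step is a hetero-Diels-Alder reaction of a diene with a heterodienophile.

Now we read the structures. In `COC(=O)[c:4]1[cH:3][cH:9][cH:8]o1` the five-membered ring carries the ester group on C4, and C4 and C8 are the two carbons joined to the ring oxygen. In `[O:5]=[CH:6]Cc1ncco1` the carbon C6 bears O5 through a double bond, and a methylene group links C6 to the other five-membered ring. Two bonds form: C4-C6 and C8-O5. On the product side C3-C9 rises to a double bond, C4-C3 drops to a single bond, C9-C8 drops to a single bond and C6-O5 drops to a single bond.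

We work with one set of geometries: the saddle point and the minima on both sides are optimised at B3LYP-D3(BJ)/def2-SVP in gas phase, and every other level is a single point on those geometries. How high is the barrier at each level? What reaction energy stands beside it? How far does the number differ from level to level?

Here the level is B3LYP-D3(BJ)/def2-SVP in the gas phase, energies are told in electronic energy and a barrier is measured from the separated molecules, save where something else is named.

We start the column with a barrier of 21.0 kcal/mol in electronic energy above the separated molecules at B3LYP-D3(BJ)/def2-SVP in the gas phase. Beneath it we write a barrier of 26.0 kcal/mol in electronic energy above the separated molecules at B3LYP-D3(BJ)/def2-TZVP//B3LYP-D3(BJ)/def2-SVP in the gas phase. The next line holds a barrier of 19.4 kcal/mol in electronic energy above the separated molecules at M06-2X/6-31G(d)//B3LYP-D3(BJ)/def2-SVP in the gas phase. Then comes a barrier of 23.8 kcal/mol in electronic energy above the separated molecules at M06-2X/def2-TZVP//B3LYP-D3(BJ)/def2-SVP in the gas phase. We add a barrier of 21.8 kcal/mol in electronic energy above the separated molecules at ωB97X-D/def2-SVP//B3LYP-D3(BJ)/def2-SVP in the gas phase. The column closes with a barrier of 26.3 kcal/mol in electronic energy above the separated molecules at ωB97X-D/def2-TZVP//B3LYP-D3(BJ)/def2-SVP in the gas phase.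

Now the reaction energies, in the same order of levels. The list opens with a reaction energy of 5.2 kcal/mol in electronic energy between the separate, relaxed molecules of the two sides at B3LYP-D3(BJ)/def2-SVP in the gas phase, and beside it stands a reaction energy of 10.9 kcal/mol in electronic energy between the separate, relaxed molecules of the two sides at B3LYP-D3(BJ)/def2-TZVP//B3LYP-D3(BJ)/def2-SVP in the gas phase. The next pair is a reaction energy of -2.4 kcal/mol in electronic energy between the separate, relaxed molecules of the two sides at M06-2X/6-31G(d)//B3LYP-D3(BJ)/def2-SVP in the gas phase, with a reaction energy of 2.8 kcal/mol in electronic energy between the separate, relaxed molecules of the two sides at M06-2X/def2-TZVP//B3LYP-D3(BJ)/def2-SVP in the gas phase. The last pair is a reaction energy of 0.7 kcal/mol in electronic energy between the separate, relaxed molecules of the two sides at ωB97X-D/def2-SVP//B3LYP-D3(BJ)/def2-SVP in the gas phase, with a reaction energy of 5.5 kcal/mol in electronic energy between the separate, relaxed molecules of the two sides at ωB97X-D/def2-TZVP//B3LYP-D3(BJ)/def2-SVP in the gas phase.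

We return to the barriers and take the shifts one at a time, in the order of the column.

With B3LYP-D3(BJ)/def2-SVP as the reference, B3LYP-D3(BJ)/def2-TZVP//B3LYP-D3(BJ)/def2-SVP gives a barrier, counted from the separated molecules, that is 5.0 kcal/mol higher, in electronic energy in the gas phase.

On the next line, with B3LYP-D3(BJ)/def2-SVP as the reference, M06-2X/6-31G(d)//B3LYP-D3(BJ)/def2-SVP gives a barrier, counted from the separated molecules, that is 1.6 kcal/mol lower, in electronic energy in the gas phase.

Then, with B3LYP-D3(BJ)/def2-SVP as the reference, M06-2X/def2-TZVP//B3LYP-D3(BJ)/def2-SVP gives a barrier, counted from the separated molecules, that is 2.8 kcal/mol higher, in electronic energy in the gas phase.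

Moving down the board, with B3LYP-D3(BJ)/def2-SVP as the reference, ωB97X-D/def2-SVP//B3LYP-D3(BJ)/def2-SVP moves the barrier, counted from the separated molecules, by no more than 0.8 kcal/mol, in electronic energy in the gas phase: the two values count as about the same.

And on the closing line, with B3LYP-D3(BJ)/def2-SVP as the reference, ωB97X-D/def2-TZVP//B3LYP-D3(BJ)/def2-SVP gives a barrier, counted from the separated molecules, that is 5.3 kcal/mol higher, in electronic energy in the gas phase.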